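In the step `O=[C:5]1[CH2:8][CH:7]=[C:2](C2CC2)[C@H:4](c2ccccc2)[O:9]1>>O=[C:5]=[O:9].c1ccc(/[CH:4]=[C:2](\C2CC2)[CH:7]=[CH2:8])cc1`, a phenyl group and a hydrogen sit on C4, a cyclopropyl group sits on the neighbouring C2, and the carbonyl carbon C5 bears an exocyclic oxygen beside the ring oxygen O9. The step drawn here, read from left to right, is a retro-hetero-Diels-Alder loss of carbon dioxide from a 3,6-dihydro-2-pyranone to a diene.

The reactant `O=[C:5]1[CH2:8][CH:7]=[C:2](C2CC2)[C@H:4](c2ccccc2)[O:9]1` has a ring of six members, five carbons and one oxygen. From C5 the ring runs through the methylene carbon C8 to C7, which bears one hydrogen, and on through C2 and C4 to O9, which is bonded to C5. Its one carbon-carbon double bond is drawn between C7 and C2, and C4 is its one stereocentre. C8-C5 breaks, and C4-O9 breaks in the same step. C5, O9 and the exocyclic oxygen make up the carbon dioxide `O=[C:5]=[O:9]`, in which O9-C5 rises to a double bond. The four carbons C4, C2, C7 and C8 make up the diene `[CH2:8]=[CH:7]/[C:2](=[CH:4]/c1ccccc1)C1CC1`, with C4 and C8 as its two termini, the atoms from which the broken bonds ran. In it, C2-C4 rises to a double bond, C8-C7 rises to a double bond, and C7-C2 drops to a single bond. C8 is now a methylene end. The stereocentre at C4 is gone, and as drawn the phenyl group stands cis to the cyclopropyl group across the new double bond between C2 and C4.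

Each barrier stands above the reactant at its lowest located minimum; barriers are told in electronic energy, at B3LYP-D3(BJ)/def2-SVP; nothing was optimised in a solvent model: the gas-phase geometries are kept, and the energy in such a model is computed on them as they are. From the gas phase to a conductor-like polarizable continuum model of toluene this step's barrier goes from 34.2 kcal/mol to 32.2 kcal/mol: the change of medium shifts the barrier by -2.0 kcal/mol. Taking the 493 counted steps of the class together, the shifts centre on a median of -1.2 kcal/mol, with eight of ten inside -2.2 kcal/mol to -0.4 kcal/mol; this step is one of the counted; it lies within that span. As for a further step of this class, take 1.2 kcal/mol off its barrier in the gas phase to estimate the one in the conductor-like model of toluene, in most cases within 1.0 kcal/mol, the span's greatest distance from the median; the margin takes up the spread of the shift: how near a continuum model comes to a real solvent is another matter; with 1.0 kcal/mol of margin on 1.2 kcal/mol, eight cases of ten share the sign of the shift, while its size runs from -2.2 kcal/mol to -0.4 kcal/mol. Taking this step as the case, 34.2 kcal/mol less 1.2 kcal/mol is 33.0 kcal/mol, beside 32.2 kcal/mol computed in the conductor-like model of toluene, a distance of 0.8 kcal/mol, inside the margin; with nothing taken off the gap would be 2.0 kcal/mol.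

How often such an estimate holds was counted on some computed cases of the class; for further cases it may hold less often.

With the geometries unchanged, a better level, ωB97M-V/def2-TZVP, gives this step a gas-phase barrier of 41.5 kcal/mol.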